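`Oc1[nH][cH:4][c:5]([NH2:1])[cH:2]1`

Question: how high is the barrier for the shift of the amino group from C5 to C4 in `[NH2:1][c:5]1[cH:4][nH]c(O)[cH:2]1`, and how does that number move with the level of theory?

At the saddle point the reacting atoms N1, C5 and C4 form a ring of three atoms. Reading the labelled reactant `Oc1[nH][cH:4][c:5]([NH2:1])[cH:2]1`, the amino nitrogen N1 is attached to the ring carbon C5. C5 has two ring neighbours: C4, which bears a hydrogen and is bonded to the ring nitrogen, and C2, which bears a hydrogen and is bonded to the carbon carrying the hydroxyl group. In the labelled product `O[C+]1N[C@H:4]([NH2:1])[C-:5]=[CH:2]1`, N1 stands on C4. The bond N1-C4 forms and the bond N1-C5 breaks. As drawn, C4 ends with four single bonds, C5 carries a negative formal charge, and the carbon bearing the hydroxyl group carries a positive formal charge. The five-membered ring itself stays closed throughout, and the ring nitrogen and the hydroxyl oxygen keep their hydrogens.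

The saddle point and the minima on both sides of it were optimised at B3LYP-D3(BJ)/def2-SVP in the gas phase; the two other levels are single points on those geometries. Three things are open. How high is the barrier at each level? What does the product cost against the reactant? How does the barrier move when the geometry's own level is left?

As a convention, energies are given in electronic energy at B3LYP-D3(BJ)/def2-SVP in the gas phase, unless something else is named, and a barrier is counted from the minimum at the reactant end of the path. For the barrier, the calculation gives the following: on the geometries optimised at B3LYP-D3(BJ)/def2-SVP, the saddle point's and those of the minima on both sides, the barrier in electronic energy above the minimum at the reactant end of the path in the gas phase comes to 81.2 kcal/mol at M06-2X/def2-TZVP, 80.3 kcal/mol at ωB97M-V/def2-TZVP and 84.3 kcal/mol at B3LYP-D3(BJ)/def2-SVP.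

Now the energy of the product side. At the geometry's own level the calculation gives a reaction energy of 54.9 kcal/mol in electronic energy between the minima at the two ends of the path at B3LYP-D3(BJ)/def2-SVP in the gas phase. The first single-point level gives a reaction energy of 53.7 kcal/mol in electronic energy between the minima at the two ends of the path at M06-2X/def2-TZVP//B3LYP-D3(BJ)/def2-SVP in the gas phase. The second gives a reaction energy of 50.2 kcal/mol in electronic energy between the minima at the two ends of the path at ωB97M-V/def2-TZVP//B3LYP-D3(BJ)/def2-SVP in the gas phase.

There remain the shifts of the barrier, in the same order of levels. According to the calculation, going from B3LYP-D3(BJ)/def2-SVP to M06-2X/def2-TZVP//B3LYP-D3(BJ)/def2-SVP, in electronic energy in the gas phase, lowers the barrier, counted from the minimum at the reactant end of the path, by 3.1 kcal/mol. Likewise, going from B3LYP-D3(BJ)/def2-SVP to ωB97M-V/def2-TZVP//B3LYP-D3(BJ)/def2-SVP, in electronic energy in the gas phase, lowers the barrier, counted from the minimum at the reactant end of the path, by 4.0 kcal/mol.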